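In `CO/[CH:3]=[CH:7]/CCC/[CH:1]=[C:2](\C(F)(F)F)[CH:9]=[CH2:6]>>CO[C@@H:3]1[CH2:6][CH:9]=[C:2](C(F)(F)F)[C@H:1]2CCC[C@H:7]21` a methoxy group sits on C3 and a trifluoromethyl group on C2, and both of these carbons are reacting atoms. The step drawn here, read from left to right, is an intramolecular Diels-Alder reaction.

The reactant `[CH2:6]=[CH:9]/[C:2](=[CH:1]/CCC/[CH:7]=[CH:3]/OC)C(F)(F)F` is one open chain with an unsaturated section at each end. At one end stands the diene, made of C1, C2, C9 and C6, with double bonds between C1 and C2 and between C9 and C6. C6 is a bare methylene end and C9 carries one hydrogen. C2, an inner carbon of the diene, bears the trifluoromethyl group. At the other end stands the double bond between C3 and C7, with the methoxy group and one hydrogen on C3 and one hydrogen on C7. Three methylene groups link C7 to C1, and C1 also carries one hydrogen. As drawn, the chain and the methoxy group lie on opposite sides of the C3-C7 double bond, and the chain and the trifluoromethyl group lie on the same side of the C1-C2 double bond.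

Two bonds form in this step: C6-C3 closes between the methylene end and the methoxy-bearing carbon, and C1-C7 closes between the two carbons that hold the ends of the chain. In the same step, C3-C7, C2-C1 and C6-C9 each drop to a single bond, and C9-C2 rises to a double bond.

The product `CO[C@@H:3]1[CH2:6][CH:9]=[C:2](C(F)(F)F)[C@H:1]2CCC[C@H:7]21` has a new six-membered ring of C1, C2, C9, C6, C3 and C7, fused along C1-C7 to a new five-membered ring that holds the three methylene groups. C2 keeps the trifluoromethyl group and C3 bears the methoxy group and one hydrogen.

Electronic energies in the gas phase, barriers from the reactant at its lowest located minimum; both levels on geometries from B3LYP-D3(BJ)/def2-SVP. At B3LYP/def2-SVP this step's barrier is 29.2 kcal/mol, at B3LYP-D3(BJ)/def2-SVP 22.6 kcal/mol: a move by -6.6 kcal/mol. That move has a median of -7.3 kcal/mol in its class (329 steps computed alike) and runs from -9.0 kcal/mol to -4.6 kcal/mol in eight of ten: this step lies inside that span. In eight of ten or more of these steps the class's median, added to the barrier at B3LYP/def2-SVP, gave the barrier at B3LYP-D3(BJ)/def2-SVP to within 2.7 kcal/mol: on a next step of the class computed alike allow for that much. For this step the sum is 21.9 kcal/mol and the barrier at B3LYP-D3(BJ)/def2-SVP 22.6 kcal/mol: 0.7 kcal/mol apart, within the allowance.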